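Look at the groups on the reacting atoms in this reaction: `CO/[CH:3]=[CH:1]/[CH2:9][B:7](Cl)Cl>>CO[C@@H:3]([CH:1]=[CH2:9])[B:7](Cl)Cl`.

As drawn, from left to right, this step is a 1,3-borotropic shift of an allylboron compound.

What do you see on the left? The reactant is a chain of three carbons, C3, C1 and C9, with a methoxy group on C3 and a boron atom, B7, on C9. C3 carries one hydrogen besides its oxygen, and C1 carries one hydrogen as well. C9 is a methylene carbon, and it stands between C1 and B7. Boron has three bonds as drawn: one to C9 and one to each of two chlorines. Where is the double bond? It joins C3 and C1, so the methoxy oxygen stands directly on an alkene carbon, and the carbon bearing boron stands next to the alkene. Across that double bond, the methoxy group and C9 are drawn trans to each other.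

Which bonds change? Four, and you can name each of them from the labels. B7-C3 forms. B7-C9 breaks. C9-C1 rises to a double bond. C1-C3 drops to a single bond. The two chlorines stay on boron, and the methoxy group stays on C3. How many bonds does boron have in the product? Three again, with C3 in place of C9 as its carbon partner.

And what is new in the product? C3 is now a saturated carbon bearing the methoxy group, a hydrogen, boron and C1, four different groups, and the drawing gives it one definite configuration. C9 is now the methylene end of a vinyl group.

In this class one molecule passes through the saddle point; level, geometries and harmonic frequencies: B3LYP-D3(BJ)/def2-SVP; an ideal gas, 298.15 K, 1 atm; barriers count from the reactant at its lowest located minimum.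

Added here are the changes in zero-point energy and thermal enthalpy and the entropy term, which is minus the temperature times the change in entropy.

This reaction's barrier: 33.4 kcal/mol in electronic energy, 34.5 kcal/mol in free energy; the correction is +1.1 kcal/mol.

The entropy term alone comes to +2.4 kcal/mol: a single molecule keeps its translation and nearly all its rotation on the way to the saddle point.

Over 131 counted reactions of the class: a median of +2.8 kcal/mol, +1.4 kcal/mol to +4.1 kcal/mol for four in five; here it lies under that range.

Among these reactions a correction of +2.8 kcal/mol brought the electronic barrier to the one in free energy, within a margin of 1.4 kcal/mol, in at least four cases in five.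

For this reaction the sum is 36.2 kcal/mol, the computed barrier 34.5 kcal/mol: a gap of 1.7 kcal/mol, outside the margin.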